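`C=[C:6]([CH2:8]N)[C@@H:9](C)[CH:4]=O`

Four carbons in a small ring: that was what the forecaster thought on seeing the structures. The forecaster pictured C8, C6, C9 and C4 arranged as a puckered four-membered unit at the saddle point. I keep that image and read the structures myself before I go further.

The reactant is `C=[C:6]([CH2:8]N)[C@@H:9](C)[CH:4]=O`. C6 carries a terminal methylene group by a double bond. C6 is also bonded to C8, and C8 carries the amino group. C6 is bonded to C9 too. C9 carries a methyl group and the aldehyde carbon C4. The products are `C=[C:6]=[CH:9]C` and `N[CH2:8][CH:4]=O`. I set the two sides next to each other. C8-C4 forms. C9-C4 breaks. C8-C6 breaks. C9-C6 rises to a double bond. One molecule gives two. That is the bookkeeping, and I commit to it.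

Now the forecaster's reasoning. The forecaster reasoned that two carbon-carbon single bonds breaking at once in a four-centre arrangement should overlap poorly, so the barrier would be large. It thought the amino group would lend the migrating carbon some electron density, and that the carbonyl oxygen could take up charge at C4. The forecaster judged that these effects would not compensate for two lost single bonds and a cumulated diene. The forecaster concluded that the transition state would be late, because it expected the products to lie above the reactant. It expected both breaking bonds to be long at the saddle point. The forecaster argued that C9-C4 should be the longer of the two, because it thought this cleavage would get less help from the forming bond.

Now the calculation. I take the geometry before anything else. The saddle point shows 1.92 Å for C8-C4 and 1.69 Å for C9-C4 and 2.37 Å for C8-C6 at the transition state. I put the two breaking bonds side by side: C9-C4 at the transition state, 1.69 Å, is shorter than C8-C6, 2.37 Å.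

Next I want bond orders, and I need to know what they mean here: bond orders are Wiberg bond orders in the IAO basis and charges are IAO charges, at B3LYP-D3(BJ)/def2-SVP on the data set's geometries. For the two breaking bonds, the bond order of C8-C6 at the transition state, 0.24, is smaller than that of C9-C4, 0.67. The forming bond shows a bond order of 0.52 for C8-C4 at the transition state. The bond that becomes part of the allene shows a bond order of 1.21 for C9-C6. On how far each breaking bond has come: C8-C6 stands at 76% of its change in bond order, and C9-C4 stands at 31% of its change in bond order. For the forming bond, C8-C4 stands at 53% of its change in bond order. Over all of them, the three forming and breaking bonds have made 53% of their change in bond order on average.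

A look at the charges on the four ring atoms. The calculation gives C8 with a charge of -0.20 e and C4 with a charge of 0.21 e. It also gives C9 with a charge of -0.16 e and C6 with a charge of 0.13 e.

Now the energies. A word on the convention: barriers are counted from the reactant as the data set optimised it on its own; unless something else is named they are given in electronic energy, in the gas phase, at B3LYP-D3/TZVP. The energies are the RGD1 data set's own, at B3LYP-D3/TZVP; the set assigned the saddle point to this reaction with a trained classifier and reports no path followed from it at a DFT level; bond orders and charges are ours, at B3LYP-D3(BJ)/def2-SVP on the data set's geometries. The calculation gives a 98.2 kcal/mol barrier in electronic energy at B3LYP-D3/TZVP in the gas phase (above the reactant as the data set optimised it on its own). For the two sides it gives a 30.3 kcal/mol reaction energy in electronic energy at B3LYP-D3/TZVP in the gas phase (between the molecules of the two sides, each as the data set optimised it on its own). For the way back it gives a reverse barrier in electronic energy at B3LYP-D3/TZVP in the gas phase (above the separate products, each as the data set optimised it on its own) that comes to 67.9 kcal/mol.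

I go through the forecast item by item. On the barrier: the blind forecast of 62.0 kcal/mol for the barrier in electronic energy at B3LYP-D3/TZVP in the gas phase (above the reactant as the data set optimised it on its own) was 36.2 kcal/mol too low. On the bond to the aldehyde carbon: the blind forecast of 2.20 Å for C9-C4 at the transition state was 0.51 Å too long. On the bond to the methylene carbon: the forecast of 2.10 Å for C8-C6 was 0.27 Å too short. On the position of the saddle point: the blind forecast that the transition state would be late does not hold: the saddle point is central.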